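`N#Cc1ccc([N:9]=[N+:2]=[N-:4])cc1.c1csc([C:6]#[CH:3])c1>>N#Cc1ccc(-[n:9]2[n:2][n:4][cH:3][c:6]2-c2cccs2)cc1`

`N#Cc1ccc([N:9]=[N+:2]=[N-:4])cc1.C1CC1[C:6]#[CH:3]>>N#Cc1ccc(-[n:9]2[n:2][n:4][cH:3][c:6]2C2CC2)cc1`

One class holds both reactions shown: taken from left to right as drawn, either one is a 1,3-dipolar cycloaddition of an azide to an alkyne.

The 2-thienyl member and the cyclopropyl member have the same azide on the left-hand side: a benzene ring with a cyano group and, para to it, a chain of three nitrogen atoms, N9, N2 and N4, joined to the ring through N9. The other molecule on the left-hand side is in each case a terminal alkyne, with a triple bond between C6 and C3 and a hydrogen on C3. The right-hand side of each reaction is a single molecule that holds a new ring of five atoms: N9, N2, N4, C3 and C6. Two bonds form, N9-C6 and N4-C3, and they close this ring. No bond breaks. C6-C3, a triple bond on the left-hand side, is a ring bond on the right-hand side. The one group that is changed stands on C6. In the 2-thienyl member it is a ring of four carbon atoms and one sulfur atom, bound to C6 through the ring carbon next to sulfur; in the cyclopropyl member it is a ring of three carbon atoms. On the left-hand side this group sits directly on the alkyne carbon C6, an atom whose bonds change. On the right-hand side it sits on the ring atom C6, at one end of the new N9-C6 bond.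

Lower means further towards the negative; at 1.0 kcal/mol or less apart, two reaction energies are too close to call; the same structures, those optimised at B3LYP-D3(BJ)/def2-SVP, are used at both levels; only the level changes; the reaction energies stay electronic and in the gas phase; right-hand side less left-hand side, taken between the separate, relaxed molecules of the two sides: that is either member's reaction energy. Taken at M06-2X/def2-TZVP, the reaction energy is -65.1 kcal/mol in the 2-thienyl member's case and -66.8 kcal/mol in the cyclopropyl member's; the difference comes to 1.7 kcal/mol, and the lower value belongs to the cyclopropyl member. For the reaction energy at ωB97M-V/def2-TZVP the calculation returns -69.6 kcal/mol for the 2-thienyl member and -70.7 kcal/mol for the cyclopropyl member; the cyclopropyl member's reaction energy is the lower of the two, by 1.1 kcal/mol. The difference, the cyclopropyl member's reaction energy less the 2-thienyl member's, is what a formal exchange would cost or give: the cyclopropyl member's reaction forwards together with the 2-thienyl member's backwards. Between M06-2X/def2-TZVP and ωB97M-V/def2-TZVP the shifts in reaction energy are -4.5 kcal/mol for the 2-thienyl member, -3.9 kcal/mol for the cyclopropyl member; that takes the difference from -1.7 kcal/mol to -1.1 kcal/mol: a change of 0.6 kcal/mol. From 504 reactions of this class 697 pairs were formed and counted: by size, reaction energies shift by 3.5 kcal/mol in the median and differences change by 0.2 kcal/mol; eight in ten differences change by no more than 0.4 kcal/mol; a lower member can be named at M06-2X/def2-TZVP in 469 pairs: at ωB97M-V/def2-TZVP the same member is lower in 432, the other in none, and the call is too close in 37; the pairs counted for the class include this pair. Given a further pair from this class, take the difference at ωB97M-V/def2-TZVP to be its value at M06-2X/def2-TZVP: within 0.4 kcal/mol of that value eight times out of ten; the ranking is kept in 432 of 469 ranked pairs; one reaction energy alone shifts by 3.5 kcal/mol in the median, at least double the 0.2 kcal/mol of a difference; the counts compare one setting with the other and give no verdict on either level. In this pair the difference changes by 0.6 kcal/mol, outside the rule's 0.4 kcal/mol; the ranking is the same both times: the cyclopropyl member lies lower at M06-2X/def2-TZVP and at ωB97M-V/def2-TZVP.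

How often such an estimate holds was counted on some computed cases of the class; for further cases it may hold less often.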